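Study notes on one step, drawn as `O[C:8](CC/[C:7](=[N:5]/[H])[CH3:2])=[O:4]>>O[C:8](CC[C:7]#[N:5])([OH:4])[CH3:2]`.

The forecaster pictured a double transfer inside one molecule. It thought of the methyl group moving between two carbons and of one hydrogen moving from nitrogen to oxygen in the same event.

Reading the drawing myself: on the reactant side, C8 carries a hydroxyl group and a double bond to O4. Two methylene carbons link C8 to C7. C7 carries the methyl carbon C2 and a double bond to N5, and N5 carries H5. On the product side, C8 carries two hydroxyl groups and the methyl group, and C7 ends the chain as a cyano group. Two bonds form, C8-C2 and O4-H5. Two bonds break, C2-C7 and N5-H5. C7-N5 rises to a triple bond, and C8-O4 drops to a single bond. At the transition state the reacting atoms C2, C7, N5, H5, O4 and C8 form a ring of six atoms.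

The forecaster reasoned that a methyl transfer between two carbons with nothing to assist it would be costly in itself. It expected the methyl carbon to be roughly planar and loosely bonded to both partners. The forecaster argued that the chain would force an angle at that carbon away from a linear arrangement. It reasoned that the hydrogen transfer would add further cost. The forecaster judged that coupling the two events would bring no saving. It reasoned that the oxygen would be a weak nucleophile toward carbon and that C7 would be a poor leaving site for the methyl group. The forecaster concluded with one figure for the barrier.

The forecaster assumed that the overall exchange of bonds would be roughly thermoneutral. It reasoned that the transition state should then sit near the middle of the path. It expected the methyl carbon to stand about equally far from its old and new partners, and it guessed the breaking bond slightly shorter than the forming one.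

Now the calculation, with the energy taken up straight away. Energies are given in electronic energy at ωB97M-V/def2-TZVP//B3LYP-D3(BJ)/def2-SVP in the gas phase, unless something else is named, and a barrier is counted from the minimum at the reactant end of the path. For this step the calculation gives a barrier in electronic energy above the minimum at the reactant end of the path at ωB97M-V/def2-TZVP//B3LYP-D3(BJ)/def2-SVP in the gas phase that comes to 98.4 kcal/mol. The blind forecast of 68.0 kcal/mol for the barrier in electronic energy above the minimum at the reactant end of the path at ωB97M-V/def2-TZVP//B3LYP-D3(BJ)/def2-SVP in the gas phase was 30.4 kcal/mol too low. The step as a whole comes with a reaction energy of 12.1 kcal/mol in electronic energy between the minima at the two ends of the path at ωB97M-V/def2-TZVP//B3LYP-D3(BJ)/def2-SVP in the gas phase. At this level, the step is more uphill than the roughly thermoneutral exchange that the forecaster assumed.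

Next the geometry around the methyl carbon, which has one partner on each side. The bond that breaks, C2-C7, runs from a C2-C7 distance of 1.51 Å at the reactant end of the path to a C2-C7 distance of 1.90 Å at the transition state. The forecast of 2.10 Å for C2-C7 was 0.20 Å too long. The new bond on the other side, C8-C2, runs from a C8-C2 distance of 2.31 Å to a C8-C2 distance of 1.53 Å at the product end of the path. The blind forecast of 2.20 Å for C8-C2 at the transition state was 0.11 Å too short, which counts as a hit.

The hydrogen comes next. Its old bond runs from an N5-H5 distance of 1.03 Å at the reactant end of the path to an N5-H5 distance of 1.62 Å at the transition state. On the oxygen side the optimised structures have an O4-H5 distance of 1.04 Å and an O4-H5 distance of 0.97 Å at the product end of the path.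

The saddle point carries a single imaginary frequency of 553i cm-1. C2-C7 makes up 50% of the stretching of the four forming and breaking bonds in the imaginary mode, while N5-H5 makes up 24% of the stretching of the four forming and breaking bonds in the imaginary mode.

Charges and bond orders remain, and they need their convention. The charges are IAO charges and the bond orders are of Wiberg's kind, in the IAO basis, at B3LYP-D3(BJ)/def2-SVP. The migrating carbon goes from a charge of -0.42 e on C2 at the reactant end of the path to a charge of -0.53 e on C2 at the transition state. The moving hydrogen goes from a charge of 0.23 e on H5 at the reactant end of the path to a charge of 0.35 e on H5 at the transition state.

Of the two new bonds, the bond order of C8-C2 at the transition state, 0.29, is smaller than that of O4-H5, 0.65. Of the two breaking bonds, the bond order of N5-H5 at the transition state, 0.18, is smaller than that of C2-C7, 0.53. The two bonds that change only in order come with a bond order of 2.35 for C7-N5 at the transition state and a bond order of 1.24 for C8-O4.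

How far has each change got? C8-C2 has covered 29% of the way to its product bond order, and C2-C7 has covered 48% of the way to its product bond order. For the hydrogen, N5-H5 has covered 82% of the way to its product bond order, and O4-H5 has covered 77% of the way to its product bond order. On average the four forming and breaking bonds stand at 59% of their change in bond order. The blind forecast that the transition state would be central holds: this is a central transition state.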